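A ketone carbon and a carbon bearing a hydroxyl group stand side by side in the ring of `[O:9]=[C:1]1CN[CH2:2][C@@H:3]1[OH:5]`: C1 is double-bonded to O9, and its neighbour C3 carries the hydroxyl group O5-H5 and one hydrogen. The other ring neighbour of C3 is C2, a methylene carbon bonded to the ring nitrogen. Five atoms make up this ring: C1, C3, C2, the nitrogen and an unlabelled methylene carbon between the nitrogen and C1.

The step as drawn is `C1N[CH2:2][C@H:3]([OH:5])[C:1]1=[O:9]>>C1N[CH2:2][C:1]1([OH:9])[CH:3]=[O:5]`. In this step a carbon-carbon bond forms, a hydrogen-oxygen bond forms, a carbon-carbon bond breaks, a hydrogen-oxygen bond breaks, a carbon-oxygen single bond becomes a double bond and a carbon-oxygen double bond becomes a single bond; the steps of its class, steps that start from one molecule, taken from two public data sets and computed anew, all share this pattern of bonds between the same elements. In the steps of one class the same bonds change and the same ones share an atom; the members have at most 10 non-hydrogen atoms.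

Which bonds change between the named atoms? C3-C2 breaks and C2-C1 forms, which carries C2 from C3 over to C1. O5-H5 breaks and O9-H5 forms, which carries H5 from O5 over to O9. O5-C3 rises to a double bond and C1-O9 drops to a single bond. At the saddle point the reacting atoms form a ring of six atoms: C1, C2, C3, O5, H5 and O9.

What is new in the product? In `[O:5]=[CH:3][C:1]1([OH:9])CN[CH2:2]1` a four-membered ring joins C1, C2, the nitrogen and the unlabelled methylene carbon. C1 now bears the hydroxyl group O9-H5 and, outside the ring, an aldehyde group made up of C3 and O5.

The geometries come from B3LYP-D3(BJ)/def2-SVP; the barriers, electronic energies in the gas phase, count from the minimum at the reactant end of the path. At B3LYP-D3(BJ)/def2-SVP this step's barrier is 50.8 kcal/mol, at ωB97M-V/def2-TZVP 54.7 kcal/mol: a move by +3.9 kcal/mol. Its class, 178 steps computed alike, has a median of +4.3 kcal/mol for that change, with eight of ten from +1.9 kcal/mol to +7.0 kcal/mol: this step lies inside that span. The barrier at ωB97M-V/def2-TZVP of a next step computed alike is estimated by its barrier at B3LYP-D3(BJ)/def2-SVP with the class's median added, give or take 2.7 kcal/mol: the sum lay that near in eight of ten or more of the steps counted. Two distances for this step: 3.9 kcal/mol between its barriers at B3LYP-D3(BJ)/def2-SVP and at ωB97M-V/def2-TZVP as they stand, 0.4 kcal/mol once the median is added (55.1 kcal/mol): the latter is within the allowance. The 178 steps counted include this step.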